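The groups at the reacting atoms can be read directly from the drawn reaction, `COC(=O)Oc1ccc[c:6]([O:3]/[C:7](C)=[N:8]/C)c1>>COC(=O)Oc1ccc[c:6]([N:8](C)[C:7](C)=[O:3])c1`. The step drawn here, read from left to right, is a Chapman rearrangement.

In the reactant, C6 is a carbon of a benzene ring and carries O3, and O3 links that ring to C7. The molecule is an aryl imidate: C7 bears a methyl group and is double-bonded to N8, and N8 carries a methyl group of its own. Neither C7 nor N8 bears a hydrogen. Both ring carbons next to C6 carry a hydrogen. One of these neighbours stands between C6 and the ring carbon that holds the methyl carbonate group, which places that group meta to C6. The benzene ring has six carbons, two of them substituted and four bearing hydrogen. The methyl carbonate group appears unchanged on both sides of the arrow, and none of its bonds is among those that change.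

There is a single molecule on each side of the arrow, the two are isomers, and the reacting atoms carry no formal charge on either side. In the reactant, N8 stands three bonds from C6, along the path through O3 and C7. The C6-N8 bond forms and the C6-O3 bond breaks, so the ring carbon exchanges its oxygen for a nitrogen. O3-C7 rises to a double bond and C7-N8 drops to a single bond. The product is a tertiary amide: N8 now bears the ring, its methyl group and C7, and O3 is the carbonyl oxygen on C7.

Geometries from B3LYP-D3(BJ)/def2-SVP; on them electronic energies in the gas phase, barriers from the reactant at its lowest located minimum. This step's barrier is 39.5 kcal/mol at B3LYP-D3(BJ)/def2-SVP and 38.6 kcal/mol at ωB97M-V/def2-TZVP: it moves by -0.9 kcal/mol. Its class, 117 steps computed alike, has a median of +0.3 kcal/mol for that change, with eight of ten from -0.8 kcal/mol to +1.3 kcal/mol: this step lies under the lower end of that span. A small median move, +0.3 kcal/mol: what counts on a next step of this class computed alike is the allowance, 1.1 kcal/mol around the barrier at B3LYP-D3(BJ)/def2-SVP with the median added: it held in eight of ten or more of these steps. This step's own sum, 39.8 kcal/mol, misses its barrier at ωB97M-V/def2-TZVP by 1.2 kcal/mol: more than the allowance; with nothing added the two barriers lie 0.9 kcal/mol apart; this step is itself among the 117 steps counted.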